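Here is the step, `[H]/[N:4]=[C:5](/C)O.C[CH:7](C)[CH3:9]>>C[C:7](C)=[CH2:9].C[CH:5](O)[NH2:4]`, and you can read the groups off it straight away: C5 bears a methyl group and a hydroxyl group, N4 bears one hydrogen, C7 bears two methyl groups and H7, and C9 is a methyl carbon that carries H9 among its three hydrogens. What changes in this step is this: a carbon-hydrogen bond forms, a hydrogen-nitrogen bond forms, two carbon-hydrogen bonds break, a carbon-carbon single bond becomes a double bond and a carbon-nitrogen double bond becomes a single bond; the class of this step holds steps that start from two molecules, taken from a public data set and computed anew, that share one pattern of such changes with it. For the class it counts which bonds change and which of them share an atom, nothing else in the molecules; no member has more than 9 non-hydrogen atoms. What are the two molecules? `[H]/[N:4]=[C:5](/C)O` is an imidic acid, and `C[CH:7](C)[CH3:9]` is isobutane, with C7 as its central carbon and C9 as one of its methyl carbons. Where does each hydrogen go? H7 passes from C7 to C5: the H7-C7 bond breaks and the C5-H7 bond forms. H9 passes from C9 to N4: the H9-C9 bond breaks and the N4-H9 bond forms. Which atoms make up the saddle point's ring? C5, N4, H9, C9, C7 and H7 form a ring of six atoms there. And what is new in the products? C7-C9 rises to a double bond in `[CH2:9]=[C:7](C)C`, which is isobutene, and C5-N4 drops to a single bond in `C[CH:5]([NH2:4])O`, where C5 now bears the former H7 and N4 is an amino group holding the former H9. Barriers from the separated molecules, in electronic energy, in the gas phase, on geometries optimised at B3LYP-D3(BJ)/def2-SVP. 50.5 kcal/mol at B3LYP-D3(BJ)/def2-SVP, 59.9 kcal/mol at ωB97M-V/def2-TZVP: this step's barrier moves by +9.4 kcal/mol between the two. Over 54 steps of the class, computed alike, that change has a median of +9.5 kcal/mol; its middle eight tenths run from +8.4 kcal/mol to +11.5 kcal/mol: this step lies inside that span. In eight of ten or more of these steps the class's median, added to the barrier at B3LYP-D3(BJ)/def2-SVP, gave the barrier at ωB97M-V/def2-TZVP to within 2.0 kcal/mol: on a next step of the class computed alike allow for that much. Taken as it is, this step's barrier at B3LYP-D3(BJ)/def2-SVP misses the one at ωB97M-V/def2-TZVP by 9.4 kcal/mol; once the median is added the distance is 0.1 kcal/mol (the sum: 60.0 kcal/mol): within the allowance. The 54 steps counted include this step.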